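Start with what the forecaster could see, and what not. It had the two drawn ends of the step: the acid `C[C:6](C)(O)[C:2](=O)[OH:5]`, and on the other side `C[CH:6](C)O` with `O=[C:2]=[O:5]`. It was told which bonds change, and it saw no number from the calculation. You can read the same things off the drawing. C6 carries two methyl groups, a hydroxyl group and the carboxyl carbon C2. H5 sits on O5. In the step O5-H5 breaks, C6-C2 breaks, and C6-H5 forms. The reacting atoms C6, C2, O5 and H5 close a ring of four atoms at the transition state.

How did the reasoning go from there? The forecaster reasoned that a hydrogen handed across so small a ring would overlap poorly with C6, so the barrier should be high. It thought that the hydroxyl group and the two methyl groups on C6 would weaken the bond to C2 and would support whatever character develops at C6 as that bond lengthens. The barrier was therefore expected to sit below that of a plain alkanoic acid while staying high. For the geometry, the forecaster pictured C6-C2 as stretched but still holding, and it pictured the new bond from C6 to H5 as midway in its making. The forecaster judged that the bond orders would be close to balanced, and it concluded that the transition state would be central.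

Now follow the molecule itself, geometry before energy. At the start the optimised acid has C6-C2 at 1.54 Å at the reactant end of the path and O5-H5 at 0.97 Å. What does the arriving hydrogen look like at the saddle point? There you find C6-H5 at 1.44 Å at the transition state, and the forecast of 1.45 Å for C6-H5 came out 0.01 Å too long, which counts as a hit. The hydrogen is still tied to its oxygen, with O5-H5 at 1.31 Å. And the bond that lets the carbon dioxide go? The computed structure shows C6-C2 at 1.92 Å. On this distance, the forecast of 2.10 Å for C6-C2 came out 0.18 Å too long.

Lengths tell you where the atoms are; how much bonding is left between them is a separate question. A word on terms: by bond order is meant the Wiberg bond order in the IAO basis, by charge the IAO charge, at B3LYP-D3(BJ)/def2-SVP. In the four-atom ring the calculation finds a C6-H5 bond order of 0.25 at the transition state and an O5-H5 bond order of 0.29. Across the ring it has a C6-C2 bond order of 0.45 and a C2-O5 bond order of 1.40. How far along is each bond? C6-H5 stands at 27% of its change in bond order. O5-H5 stands at 66% of its change in bond order, and C6-C2 stands at 51% of its change in bond order. Put the three side by side: on average the three forming and breaking bonds stand at 48% of their change in bond order. That brings you to the position of the saddle point on the path, where the blind forecast that the transition state would be central holds: the transition state is central.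

Only the height is left to ask about. Before any energy, the convention: the level is M06-2X/def2-TZVP//B3LYP-D3(BJ)/def2-SVP in the gas phase and the energies are given in electronic energy, unless something else is named; a barrier is counted from the minimum at the reactant end of the path. The climb from the acid to the four-atom ring comes out as a barrier in electronic energy above the minimum at the reactant end of the path at M06-2X/def2-TZVP//B3LYP-D3(BJ)/def2-SVP in the gas phase that comes to 73.4 kcal/mol. The blind forecast of 65.0 kcal/mol for the barrier in electronic energy above the minimum at the reactant end of the path at M06-2X/def2-TZVP//B3LYP-D3(BJ)/def2-SVP in the gas phase came out 8.4 kcal/mol too low.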